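What can we say about this barrier before anything is computed for this molecule? Let us start from the drawings. The reactant is `C[C@H:7]([O:3]N)[C@@H:6](N)[CH2:2]O` and the product is `C[C@@H:7]([CH2:2]O)[C@H:6](N)[O:3]N`. C7 and C6 are neighbours in both. In the reactant C7 carries O3, the oxygen of the aminooxy group, and C6 carries C2, the carbon of the hydroxymethyl group. In the product the two substituents have changed places. So C7-O3 breaks and C6-C2 breaks, while C7-C2 forms and C6-O3 forms. The bond between C7 and C6 is drawn single on both sides, and the four reacting atoms form a ring of four atoms at the transition state.

We have met this kind of swap already, and that is where we can lean.

The members of the class share this much: C7-C2 and C6-O3 form, and C6-C2 and C7-O3 break, from one reactant molecule, in the RGD1 data set, computed anew at B3LYP-D3(BJ)/def2-SVP. Nothing else is shared by rule. The numbers of the class are counted over the 57 reactions of this class from the RGD1 data set that we have computed anew, each with a path of our own that joins its two ends.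

How long are the four bonds at a saddle point of this sort? For the two bonds at C7 the set of transition states has a median C7-C2 length of 2.15 Å at the transition states of the class and a median C7-O3 length of 2.18 Å. At the short end of the spread for the two bonds at C6 we find a 10th-percentile C6-O3 length of 1.96 Å and a 10th-percentile C6-C2 length of 2.06 Å.

What does that give for our own molecule, bond by bond? Taking the carbon-carbon pair, the class card's estimate of 2.16 Å for C7-C2 at the transition state, made without this reaction, came out 0.01 Å too long, and the class card's estimate of 2.23 Å for C6-C2 at the transition state, made without this reaction, came out exactly right. Taking the carbon-oxygen pair, the class card's estimate of 2.17 Å for C7-O3 at the transition state, made without this reaction, came out 0.01 Å too short, and the class card's estimate of 2.38 Å for C6-O3 at the transition state, made without this reaction, came out 0.12 Å too short. The optimised saddle point itself has lengths of 2.15 Å for C7-C2 and 2.50 Å for C6-O3 and 2.23 Å for C6-C2 and 2.18 Å for C7-O3 at the transition state.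

Lengths of unlike bonds are awkward to set against one another, and we want a second yardstick for how far a bond has changed; by bond order is meant the Wiberg bond order in the IAO basis, at B3LYP-D3(BJ)/def2-SVP. Which of the two new bonds has come further? By that yardstick, C7-C2 is further along than C6-O3 at the transition state. And how do the breaking bonds stand against the forming ones? We find that C7-O3 is further along than C7-C2 at the transition state, and that at the transition state, C7-C2 is less advanced than C6-C2. Where along the path does the saddle point lie? In the calculation, the saddle point is central.

Now the energies, and a word on the convention: barriers are counted from the minimum at the reactant end of the path; unless something else is named they are given in electronic energy, in the gas phase, at ωB97M-V/def2-TZVP//B3LYP-D3(BJ)/def2-SVP. How high do barriers of this bond pattern run? Our anchor is a median barrier of the class of 86.7 kcal/mol in electronic energy above the minimum at the reactant end of the path. Toward the bottom of the spread stands a 10th-percentile barrier of the class of 81.9 kcal/mol.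

How good is a median as a stand-in for one molecule? Counted over the same set, the check gives a mean absolute error of 4.1 kcal/mol for the card's own estimate of the barrier in electronic energy (the median of the other members), each member left out in turn. For our case, the class card's estimate of 86.7 kcal/mol for the barrier in electronic energy above the minimum at the reactant end of the path at ωB97M-V/def2-TZVP//B3LYP-D3(BJ)/def2-SVP in the gas phase, made without this reaction, came out 0.9 kcal/mol too high.

And what does the molecule's own path deliver? Between its two ends we obtain a reaction energy of -6.3 kcal/mol in electronic energy between the minima at the two ends of the path at ωB97M-V/def2-TZVP//B3LYP-D3(BJ)/def2-SVP in the gas phase. The climb to the four-atom ring comes out as a barrier of 85.8 kcal/mol in electronic energy above the minimum at the reactant end of the path at ωB97M-V/def2-TZVP//B3LYP-D3(BJ)/def2-SVP in the gas phase.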